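The question is how high the barrier of the step `C[N:9]=[N+:5]=[N-:3].CC(C)O[CH:2]=[C:8](C)C>>CC(C)O[C@H:2]1[N:9](C)[N:5]=[N:3][C:8]1(C)C` stands, and what that number means.

C2 carries one hydrogen and the isopropoxy oxygen, and C8, joined to C2 by the double bond, carries two methyl groups. N9 is the azide nitrogen that bears the methyl group, N5 is the central nitrogen with the positive formal charge, and N3 is the terminal nitrogen with the negative formal charge. N9-C2 and N3-C8 form, so a ring of five atoms closes. C2-C8 drops to a single bond. N9-N5 drops to a single bond as well.

The step drawn here, read from left to right, is a 1,3-dipolar cycloaddition of an azide to an alkene.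

The forecaster reasoned that the oxygen would push density onto C8 and that C8 would then pair with the electrophilic end of the azide. The forecaster expected this pairing to bring the barrier below that of an unactivated alkene. It expected the isopropoxy group to ease the climb further by stabilising positive character at C2. The forecaster reasoned that the two methyl groups on C8 would work against this. It thought that the bending of the linear azide would add a cost of its own. On the energy of the step, the forecaster reasoned that two pi bonds would give way to two new single bonds, so the step should run downhill. It expected the lost conjugation of the enol ether and the two methyl groups to trim that gain.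

For the answer, the level is ωB97M-V/def2-TZVP//B3LYP-D3(BJ)/def2-SVP in the gas phase, the energies are given in electronic energy and a barrier is counted from the separated molecules, unless something else is named. The calculation finds a 19.7 kcal/mol barrier in electronic energy above the separated molecules at ωB97M-V/def2-TZVP//B3LYP-D3(BJ)/def2-SVP in the gas phase. As for the height of the climb, the blind forecast of 21.0 kcal/mol for the barrier in electronic energy above the separated molecules at ωB97M-V/def2-TZVP//B3LYP-D3(BJ)/def2-SVP in the gas phase proved 1.3 kcal/mol too high, which counts as a hit.

The separated molecules are one starting point. The complex that the two partners form at the reactant end of the path is a second one. The same saddle point carries a 24.7 kcal/mol barrier in electronic energy above the complex of the two partners at ωB97M-V/def2-TZVP//B3LYP-D3(BJ)/def2-SVP in the gas phase.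

Next comes the level of theory. Keeping the structures of the saddle point and of the minima on both sides as B3LYP-D3(BJ)/def2-SVP gave them, the barrier in electronic energy above the separated molecules in the gas phase is 13.3 kcal/mol at B3LYP-D3(BJ)/def2-SVP, 12.4 kcal/mol at B3LYP-D3(BJ)/6-31G(d), 17.6 kcal/mol at B3LYP-D3(BJ)/def2-TZVP, 18.4 kcal/mol at ωB97X-D/6-311+G(d,p) and 19.7 kcal/mol at ωB97M-V/def2-TZVP. Each of these values can be set against the level that made the geometries. Keeping the functional, going from B3LYP-D3(BJ)/def2-SVP to B3LYP-D3(BJ)/6-31G(d)//B3LYP-D3(BJ)/def2-SVP, in electronic energy in the gas phase, moves the barrier, counted from the separated molecules, by 0.9 kcal/mol: the two values count as about the same. Likewise, going from B3LYP-D3(BJ)/def2-SVP to B3LYP-D3(BJ)/def2-TZVP//B3LYP-D3(BJ)/def2-SVP, in electronic energy in the gas phase, raises the barrier, counted from the separated molecules, by 4.3 kcal/mol. With functional and basis both changed, going from B3LYP-D3(BJ)/def2-SVP to ωB97X-D/6-311+G(d,p)//B3LYP-D3(BJ)/def2-SVP, in electronic energy in the gas phase, raises the barrier, counted from the separated molecules, by 5.1 kcal/mol.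

What remains is where the step leads. The path ends with a -30.0 kcal/mol reaction energy in electronic energy between the minima at the two ends of the path at ωB97M-V/def2-TZVP//B3LYP-D3(BJ)/def2-SVP in the gas phase. The same two minima have a -24.0 kcal/mol reaction energy in electronic energy between the minima at the two ends of the path at B3LYP-D3(BJ)/def2-SVP in the gas phase. The two sides show a -35.0 kcal/mol reaction energy in electronic energy between the separate, relaxed molecules of the two sides at ωB97M-V/def2-TZVP//B3LYP-D3(BJ)/def2-SVP in the gas phase. The blind forecast of -25.0 kcal/mol for the reaction energy in electronic energy between the separate, relaxed molecules of the two sides at ωB97M-V/def2-TZVP//B3LYP-D3(BJ)/def2-SVP in the gas phase proved 10.0 kcal/mol too high.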